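Begin with the structures: `O=[CH:4][NH:2][CH3:6]>>[NH:2]=[CH2:6].O=[CH2:4]`. On the left, C4 carries a doubly bonded oxygen and one hydrogen, and it is joined to N2. N2 has one hydrogen of its own and links C4 to C6. C6 is a methyl carbon, and H6 is one of its three hydrogens. So the backbone is a chain of C4, N2 and C6, with the oxygen on C4. On the right you find two small molecules: in one, N2 is doubly bonded to C6; in the other, C4 keeps its doubly bonded oxygen and its hydrogen and has the former H6 as well.

What has to happen, then? Count the changes. C6-H6 breaks and N2-C4 breaks. C4-H6 forms, and C6-N2 rises to a double bond. Where does H6 have to travel? C6 and C4 are both neighbours of N2, so the hydrogen passes between two carbons that share that nitrogen. At the saddle point the reacting atoms C4, N2, C6 and H6 form a ring of four atoms.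

That saddle point and the minima on both sides were optimised at B3LYP-D3(BJ)/def2-SVP. Every other level you meet in this case is a single point on those geometries. Two questions are open. How high is the barrier of this step? And how far does that number differ from level to level, with the structures held fixed?

Now to the energies. Unless something else is named, an energy here is an electronic energy at B3LYP-D3(BJ)/def2-SVP in the gas phase, and a barrier is counted from the minimum at the reactant end of the path.

Take the shifts before the barriers. What does the dispersion term do here? At B3LYP-D3(BJ)/def2-SVP, in electronic energy, the D3(BJ) dispersion term moves the barrier, counted from the minimum at the reactant end of the path, by 0.2 kcal/mol, which counts as about the same. What about a change of both method and basis set? In electronic energy in the gas phase, the change from B3LYP-D3(BJ)/def2-SVP to M06-2X/def2-TZVP//B3LYP-D3(BJ)/def2-SVP raises the barrier, counted from the minimum at the reactant end of the path, by 1.6 kcal/mol. And the last of the four levels? In electronic energy in the gas phase, the change from B3LYP-D3(BJ)/def2-SVP to ωB97M-V/def2-TZVP//B3LYP-D3(BJ)/def2-SVP moves the barrier, counted from the minimum at the reactant end of the path, by 0.5 kcal/mol, which counts as about the same.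

Now the barriers themselves, in the same order of levels. The level of the geometry gives a barrier of 92.4 kcal/mol in electronic energy above the minimum at the reactant end of the path at B3LYP-D3(BJ)/def2-SVP in the gas phase. Next in line stands a barrier of 92.6 kcal/mol in electronic energy above the minimum at the reactant end of the path at B3LYP/def2-SVP//B3LYP-D3(BJ)/def2-SVP in the gas phase. Then comes a barrier of 94.0 kcal/mol in electronic energy above the minimum at the reactant end of the path at M06-2X/def2-TZVP//B3LYP-D3(BJ)/def2-SVP in the gas phase. The remaining single point gives a barrier of 92.9 kcal/mol in electronic energy above the minimum at the reactant end of the path at ωB97M-V/def2-TZVP//B3LYP-D3(BJ)/def2-SVP in the gas phase.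

What separates the two ends of the path? Go through the levels once more, in that order. You begin with a 43.4 kcal/mol reaction energy in electronic energy between the minima at the two ends of the path at B3LYP-D3(BJ)/def2-SVP in the gas phase. Beside it stands a 43.1 kcal/mol reaction energy in electronic energy between the minima at the two ends of the path at B3LYP/def2-SVP//B3LYP-D3(BJ)/def2-SVP in the gas phase. Then you have a 41.7 kcal/mol reaction energy in electronic energy between the minima at the two ends of the path at M06-2X/def2-TZVP//B3LYP-D3(BJ)/def2-SVP in the gas phase. The list closes with a 40.7 kcal/mol reaction energy in electronic energy between the minima at the two ends of the path at ωB97M-V/def2-TZVP//B3LYP-D3(BJ)/def2-SVP in the gas phase.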